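Read the groups off the drawing, `CO/[CH:2]=[CH:1]/[CH:7]=[CH2:6].O=C1C=CC(=O)[CH:3]=[C:8]1Br>>CO[C@@H:2]1[CH:1]=[CH:7][CH2:6][C@H:3]2C(=O)C=CC(=O)[C@@:8]12Br`. A methoxy group sits on C2, at one end of the four-carbon chain, and C6 at the other end is a methylene end. In the ring partner a bromine sits on C8, while C3 carries a hydrogen. Each of these two ring carbons has a carbonyl carbon as its neighbour. C6-C3 forms and C2-C8 forms, so a new ring closes through C2, C1, C7, C6, C3 and C8. C3-C8 drops to a single bond, as do C6-C7 and C1-C2, and C7-C1 rises to a double bond. The transition state here is exo.

The step drawn here, read from left to right, is a Diels-Alder reaction.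

The forecaster reasoned that the methoxy group made one partner electron-rich. It reasoned that the carbonyls and the bromine made the other partner electron-poor. The forecaster concluded that the electronic gap was small, so the step should go easily. The forecaster thought that trading two pi bonds for two sigma bonds should release energy. It reasoned that the quaternary brominated carbon would reduce that somewhat.

Now for numbers. Unless something else is named, an energy here is an electronic energy at ωB97M-V/def2-TZVP on geometries from B3LYP-D3(BJ)/def2-SVP in the gas phase, and a barrier is counted from the separated molecules. The saddle point stands at a barrier of 13.2 kcal/mol in electronic energy above the separated molecules at ωB97M-V/def2-TZVP//B3LYP-D3(BJ)/def2-SVP in the gas phase. The blind forecast of 13.0 kcal/mol for the barrier in electronic energy above the separated molecules at ωB97M-V/def2-TZVP//B3LYP-D3(BJ)/def2-SVP in the gas phase lies 0.2 kcal/mol under the calculated value and counts as a hit.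

Zero-point energy is the energy of vibration that a molecule keeps even at the bottom of its well. With that term in, the step shows a barrier of 14.8 kcal/mol in electronic energy with zero-point energy above the separated molecules at ωB97M-V/def2-TZVP//B3LYP-D3(BJ)/def2-SVP in the gas phase. Enthalpy comes next, as a barrier of 14.2 kcal/mol in enthalpy above the separated molecules at ωB97M-V/def2-TZVP//B3LYP-D3(BJ)/def2-SVP in the gas phase. The free energy then stands as a barrier of 28.7 kcal/mol in free energy (harmonic, 1 atm) above the separated molecules at ωB97M-V/def2-TZVP//B3LYP-D3(BJ)/def2-SVP in the gas phase. A different handling of the low modes gives a barrier of 29.3 kcal/mol in free energy (low modes after Grimme, 1 atm) above the separated molecules at ωB97M-V/def2-TZVP//B3LYP-D3(BJ)/def2-SVP in the gas phase. A change of standard state gives a barrier of 26.8 kcal/mol in free energy (harmonic, 1 M) above the separated molecules at ωB97M-V/def2-TZVP//B3LYP-D3(BJ)/def2-SVP in the gas phase, and with both changes the step shows a barrier of 27.4 kcal/mol in free energy (low modes after Grimme, 1 M) above the separated molecules at ωB97M-V/def2-TZVP//B3LYP-D3(BJ)/def2-SVP in the gas phase. On the geometry's own method, going from electronic energy to electronic energy with zero-point energy at B3LYP-D3(BJ)/def2-SVP in the gas phase raises the barrier, counted from the separated molecules, by 1.6 kcal/mol. For the free energy on that same method, going from electronic energy to free energy (harmonic, 1 atm) at B3LYP-D3(BJ)/def2-SVP in the gas phase raises the barrier, counted from the separated molecules, by 15.6 kcal/mol.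

Now the method. Keeping the structures of the saddle point and of the minima on both sides as B3LYP-D3(BJ)/def2-SVP gave them, the barrier in electronic energy above the separated molecules in the gas phase is 5.8 kcal/mol at B3LYP-D3(BJ)/def2-SVP, 19.4 kcal/mol at B3LYP/6-31G(d), 9.2 kcal/mol at M06-2X/6-31G(d) and 13.2 kcal/mol at ωB97M-V/def2-TZVP. Taking one method at a time, in electronic energy in the gas phase, the change from B3LYP-D3(BJ)/def2-SVP to B3LYP/6-31G(d)//B3LYP-D3(BJ)/def2-SVP raises the barrier, counted from the separated molecules, by 13.6 kcal/mol. Likewise, in electronic energy in the gas phase, the change from B3LYP-D3(BJ)/def2-SVP to M06-2X/6-31G(d)//B3LYP-D3(BJ)/def2-SVP raises the barrier, counted from the separated molecules, by 3.4 kcal/mol.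

Last comes where the step leads. The step delivers a reaction energy in electronic energy between the minima at the two ends of the path at ωB97M-V/def2-TZVP//B3LYP-D3(BJ)/def2-SVP in the gas phase that comes to -30.2 kcal/mol. The same path shows a reaction energy in electronic energy between the minima at the two ends of the path at B3LYP-D3(BJ)/def2-SVP in the gas phase that comes to -22.9 kcal/mol. The step also has a reaction energy in electronic energy between the separate, relaxed molecules of the two sides at ωB97M-V/def2-TZVP//B3LYP-D3(BJ)/def2-SVP in the gas phase that comes to -39.5 kcal/mol. The blind forecast of -33.0 kcal/mol for the reaction energy in electronic energy between the separate, relaxed molecules of the two sides at ωB97M-V/def2-TZVP//B3LYP-D3(BJ)/def2-SVP in the gas phase lies 6.5 kcal/mol over the calculated value.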